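In `Cl[C:4]#[N+:3][N-:7]c1ccccc1.CCO[C:6]#[CH:1]>>CCO[c:6]1[n:7](-c2ccccc2)[n:3][c:4](Cl)[cH:1]1` two bonds have to be made, C4-C1 and N7-C6, and none is drawn as broken outright. The step drawn here, read from left to right, is a 1,3-dipolar cycloaddition of a nitrile imine to an alkyne.

Take the structures in turn. In the nitrile imine `Cl[C:4]#[N+:3][N-:7]c1ccccc1`, C4 carries the chlorine and is joined to N3 by a triple bond. N3 bears the formal plus charge and is joined by a single bond to N7, which bears the formal minus charge and carries the phenyl ring. In the alkyne `CCO[C:6]#[CH:1]`, C1 carries the hydrogen, C6 carries the ethoxy group, and C1-C6 is drawn as a triple bond. C4 has to bond to C1, the carbon with the hydrogen, and N7 has to bond to C6, the carbon with the ethoxy group. The product `CCO[c:6]1[n:7](-c2ccccc2)[n:3][c:4](Cl)[cH:1]1` holds a five-membered ring. Its ring atoms are C4, N3, N7, C6 and C1. The chlorine stays on C4, the phenyl ring on N7 and the ethoxy group on C6. C4-N3 and C1-C6 both start as triple bonds, and both stand inside that ring.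

Now the path, from the reactant end. For the numbers that come, the level is B3LYP-D3(BJ)/def2-SVP in the gas phase, the energies are given in electronic energy and a barrier is counted from the complex of the two partners, unless something else is named. For the bonds, the bond orders are of Wiberg's kind, in the IAO basis. The atoms to watch are the pairs C4 and C1, and N7 and C6, which end up bonded. In the calculation, the point at 2% of the stretch of the path in which the bonds change has an electronic energy at B3LYP-D3(BJ)/def2-SVP in the gas phase of 5.7 kcal/mol above the complex of the two partners, with 2.59 Å for C4-C1 (bond order 0.09), 2.68 Å for N7-C6 (0.06).

Where on this path does the transition state lie? The transition state is reached at 15% of the stretch of the path in which the bonds change. How high does it stand? The calculation gives a barrier that comes to 6.6 kcal/mol in electronic energy above the complex of the two partners at B3LYP-D3(BJ)/def2-SVP in the gas phase, and next to it stands a barrier that comes to 9.6 kcal/mol in electronic energy above the complex of the two partners at ωB97M-V/def2-TZVP//B3LYP-D3(BJ)/def2-SVP in the gas phase. How far have the forming bonds got at that transition state? At the transition state the two forming bonds stand, on average, at 12% of their change in bond order; under 40% counts as early and over 60% as late, so it is early; the per cent of the stretch measures something else, the place on the way. Along the path the bonds change in one stage.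

The two new bonds, C4-C1 and N7-C6, are the ones to read again. On the computed path, the point at 99% of the stretch of the path in which the bonds change has an electronic energy at B3LYP-D3(BJ)/def2-SVP in the gas phase of 92.2 kcal/mol below the complex of the two partners, with 1.47 Å for C4-C1 (bond order 1.23), 1.45 Å for N7-C6 (1.10). At 99% of that stretch the path is not yet at its end: the energy there lies 21.2 kcal/mol above the minimum at the product end of the path. For the whole step, the calculation reports a reaction energy that comes to -113.4 kcal/mol in electronic energy between the minima at the two ends of the path at B3LYP-D3(BJ)/def2-SVP in the gas phase.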